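Which bonds have to be made and broken in the step `Br[C:7](=[CH2:2])[CH:4]=[O:6].C1CO[CH:9]=[CH:1]C1>>Br[C:7]1=[CH:4][O:6][C@@H:9]2OCCC[C@@H:1]2[CH2:2]1`?

The step drawn here, read from left to right, is a hetero-Diels-Alder reaction of a heterodiene with an alkene.

The bonds to make are C2-C1 and O6-C9, and the drawing breaks no bond outright. C2-C7 drops to a single bond, C4-O6 drops to a single bond and C1-C9 drops to a single bond, while C7-C4 rises to a double bond. The heterodiene is an unsaturated aldehyde: C2 is a methylene end doubly bonded to C7, C7 carries the bromine and is joined to C4, and C4 is the aldehyde carbon doubly bonded to O6. The alkene is a six-membered cyclic enol ether with its double bond between C1 and C9: C9 bears the ring oxygen and one hydrogen, and C1 bears a ring methylene group and one hydrogen. At the saddle point the reacting atoms form a ring of six atoms, and its shape is exo. The product has a new six-membered ring holding one oxygen, fused to the ring of the alkene at C1-C9. C9 now bears two oxygens, O6 and the ring oxygen, and the bromine stands on the new double bond C7-C4.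

In this class two molecules meet at the saddle point; its barriers here are measured from the separated molecules, at B3LYP-D3(BJ)/def2-SVP, gas phase, on that level's own geometries and harmonic frequencies. Vibrations keep half a quantum each even at absolute zero: the zero-point energy; its change on the way to the saddle point goes into the barrier. This step's barrier is 13.5 kcal/mol in electronic energy and 15.3 kcal/mol with zero-point energy: a correction of +1.8 kcal/mol. +1.7 kcal/mol is the median correction over 153 of the class's steps, and +1.4 kcal/mol to +2.0 kcal/mol holds four in five of them; the step told here lies inside that range. Adding 1.7 kcal/mol to the electronic barrier of each of these steps gave the one with zero-point energy to within 0.3 kcal/mol in at least four cases in five: the margin to keep. 13.5 kcal/mol plus 1.7 kcal/mol makes 15.2 kcal/mol; computed: 15.3 kcal/mol; the gap, 0.1 kcal/mol, lies inside the margin.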